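We start from the bonds that change, with the whole step on the board: `[Au+:3]<-1(<-[C:5]2N(CCN2c2c(cc(C)cc2C)C)c2c(C)cc(C)cc2C)<-[C:2](c2cc(ccc2[NH2:1])-c2oc(nn2)SCc2cnc(cc2)Cl)#[C:4]1C>>[Au:3](<-[C:5]1N(c2c(C)cc(C)cc2C)CCN1c1c(C)cc(cc1C)C)[C:2]1=[C:4]([NH2+:1]c2c1cc(cc2)-c1oc(nn1)SCc1ccc(Cl)nc1)C`. As drawn, C4-N1 forms while Au3-C4 breaks. Behind energies and structures stands OrbMol v2 (a neural network potential). We read the left side first: N1 is an amino group on a benzene ring, and the neighbouring ring carbon holds C2 of the alkyne, whose other carbon, C4, carries a methyl group. What happens here is the attack of an ortho heteroatom on an aryl alkyne bound to gold. The ligands on Au3 at the start include a dimesityl imidazolidinylidene carbene. Arrows mark ligand atoms that lend electrons to the metal, and arrows from neighbouring carbons stand together for one side-on hold. On the right side, C2, C4, N1 and the ring carbons between them form a five-membered ring fused to the benzene ring, an indole frame with gold on C2, a methyl group on C4 and two hydrogens on N1. The benzene ring also carries an oxadiazole, and a sulfur on that oxadiazole leads through a methylene group to a chloropyridine.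

Now we ask what the drawing leaves open. What total charge does the complex carry, and does anything balance it? The system carries one positive charge overall, and the counterion was left out. How far does gold travel from C4? Before the step Au3-C4 is 2.25 Å, at the saddle point 2.73 Å, after the step 3.08 Å. What happens to its hold on C2? Au3-C2 goes from 2.28 Å before the step to 2.08 Å in the transition state and to 2.04 Å after the step. How far has N1 come at the transition state? C4-N1 moves from 2.29 Å at the saddle to 1.52 Å after the step. Does the alkyne stretch as the ring forms? C2-C4 goes from 1.23 Å through 1.26 Å at the transition state to 1.33 Å. How does gold swing relative to the alkyne carbons? The angle Au3-C2-C4 is 73° before the step, 107° in the transition structure and 130° after the step. Does the carbene stay in line with gold and C2? The angle C5-Au3-C2 is 172° both at the saddle point and after the step.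

We turn to the energies. OrbMol v2 aims to copy ωB97M-V/def2-TZVPD, and a small network taught at this level on like steps corrected its electronic energies. We read the profile from its beginning. Barriers count from the first minimum, as gas-phase electronic energy. The step passes over a saddle point 20.3 kcal/mol above the start. A single starting conformer lies behind the barrier. The end minus the start is 0.7 kcal/mol, too little to call one the lower. The electronic energies hold no zero-point energy. The other steps of the cycle were left out.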